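What could the forecaster see? Only the drawn structures, the list of bonds that change, and the boat shape asked about; no number of the calculation lay before it. The starting molecule is `C=CCCC=C`, labelled `[CH2:8]=[CH:1][CH2:5][CH2:3][CH:7]=[CH2:6]`, a chain of six carbons with a double bond at each end. The product `[CH2:8]([CH:1]=[CH2:5])[CH2:6][CH:7]=[CH2:3]` is the same molecule with the atoms in other places.

What has to happen is plain from the drawing. C5-C3 breaks and C8-C6 forms. C1-C5 and C3-C7 rise to double bonds, while C8-C1 and C7-C6 drop to single bonds. The six reacting carbons make up a ring of six atoms at the transition state.

Where along the path would the saddle point lie? The forecaster reasoned that a reactant and a product that are the same molecule should put it midway. It reasoned that the two partial bonds should then be equal in length.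

How long would these partial bonds be? The forecaster pictured two allyl fragments stacked face to face in the boat, with C1 over C7, and it expected a repulsive contact between filled orbitals there. It expected the fragments to answer by keeping somewhat farther apart than in the chair. The forecaster thought that unsubstituted carbons would push the geometry neither toward a tighter nor toward a wider arrangement.

How high would the barrier be? The forecaster assumed a value for the chair path of the parent compound and expected the boat to pay a penalty on top of it.

Now the calculation, geometry at the start. It gives a C5-C3 distance of 1.54 Å at the reactant end of the path, and the saddle point shows lengths of 2.22 Å for C8-C6 and 2.22 Å for C5-C3 at the transition state. The vibration that carries the molecule over the top has a single imaginary frequency of 511i cm-1.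

How far have the bonds changed there? For what comes next, bond orders are Wiberg bond orders in the IAO basis and charges are IAO charges, at B3LYP-D3(BJ)/def2-SVP. The calculation finds a bond order of 0.40 for C8-C6 at the transition state and a bond order of 0.40 for C5-C3. On the progress of the pair, the two forming and breaking bonds have made 50% of their change in bond order on average. As for the course of the path, along the path the bonds change in one stage.

How high is the climb? On the convention: unless something else is named, an energy here is an electronic energy at ωB97M-V/def2-TZVP on geometries from B3LYP-D3(BJ)/def2-SVP in the gas phase, and a barrier is counted from the minimum at the reactant end of the path. The calculation gives a 46.9 kcal/mol barrier in electronic energy above the minimum at the reactant end of the path at ωB97M-V/def2-TZVP//B3LYP-D3(BJ)/def2-SVP in the gas phase. Between the two ends it gives a reaction energy of 0.0 kcal/mol in electronic energy between the minima at the two ends of the path at ωB97M-V/def2-TZVP//B3LYP-D3(BJ)/def2-SVP in the gas phase.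

What became of each guess? On the place of the saddle point: the blind forecast that the transition state would be central holds: the saddle point is central.

On the bond that is made: the blind forecast of 2.25 Å for C8-C6 at the transition state came out 0.03 Å too long, which counts as a hit.

On the bond that is given up: the forecast of 2.25 Å for C5-C3 came out 0.03 Å too long, which counts as a hit.

On the height: the blind forecast of 41.0 kcal/mol for the barrier in electronic energy above the minimum at the reactant end of the path at ωB97M-V/def2-TZVP//B3LYP-D3(BJ)/def2-SVP in the gas phase came out 5.9 kcal/mol too low.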